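`C=C/[CH:9]=[N+:6](/C)[CH2-:8].CO[C:3]#[CH:7]`

Five atoms make up the ring in which the bonds change: C9, N6 and C8 of `C=C/[CH:9]=[N+:6](\[CH2-:8])C`, and C3 and C7 of `[CH:7]#[C:3]OC`. As drawn, N6 bears a methyl group and the positive charge, and C8 bears the negative charge. C3 bears the methoxy group, and C7 bears a hydrogen. The vinyl member runs `C=C/[CH:9]=[N+:6](/C)[CH2-:8].CO[C:3]#[CH:7]>>C=C[C@H:9]1[N:6](C)[CH2:8][C:3](OC)=[CH:7]1`, and the hydrogen member runs `C[N+:6](=[CH2:9])[CH2-:8].CO[C:3]#[CH:7]>>CO[C:3]1=[CH:7][CH2:9][N:6](C)[CH2:8]1`. Two bonds form, C9-C7 and C8-C3. C9-N6 drops to a single bond, and C3 and C7 stay linked by a double bond in the product.

What has been changed? The group on C9 is a vinyl group in one member and a hydrogen in the other. That group sits directly on an atom that gains a bond.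

What does the swap do to the barrier? Does it show at C9-C7, the new bond on that carbon, or at C8-C3, across the ring? Energies are given in electronic energy at ωB97M-V/def2-TZVP//B3LYP-D3(BJ)/def2-SVP in the gas phase and a barrier is counted from the separated molecules, unless something else is named. From the hydrogen member to the vinyl member the barrier in electronic energy above the separated molecules at ωB97M-V/def2-TZVP//B3LYP-D3(BJ)/def2-SVP in the gas phase goes up by 1.4 kcal/mol, from -0.7 kcal/mol to 0.7 kcal/mol.

Where on the path do the two saddle points stand? Charges are IAO charges and bond orders are Wiberg bond orders in the IAO basis, at B3LYP-D3(BJ)/def2-SVP. The transition state is early in both members.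

What happens at the carbon that bears the varied group? C9-C7 is the new bond there. The two members are about the same in the C9-C7 distance, the charge on C7 and the charge on C3, all at the transition state.

And across the ring? The other new bond is C8-C3. C8-C3 at the transition state of the vinyl member, 2.33 Å, is shorter than that bond at the transition state of the hydrogen member, 2.49 Å.

How do the two new bonds stand within each member? C9-C7 at the transition state of the hydrogen member, 2.78 Å, is longer than C8-C3, 2.49 Å, and C8-C3 and C9-C7 are about equally far along at the transition state of the hydrogen member. In the vinyl member, C8-C3 at the transition state of the vinyl member, 2.33 Å, is shorter than C9-C7, 2.80 Å.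

What charge sits on the two carbons that flank N6? At the carbon with the varied group, the charge on C9 at the transition state of the hydrogen member, -0.33 e, is more negative than that at the transition state of the vinyl member, -0.13 e. At the other carbon, the charge on C8 at the transition state of the hydrogen member, -0.32 e, is more negative than that at the transition state of the vinyl member, -0.29 e.

Where does the step end? Both members close to a ring with N6 in it, and the calculation places them as follows: the reaction energy in electronic energy between the separate, relaxed molecules of the two sides at ωB97M-V/def2-TZVP//B3LYP-D3(BJ)/def2-SVP in the gas phase for the hydrogen member, -97.9 kcal/mol, is lower than that for the vinyl member, -93.3 kcal/mol.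

What do the two barriers come to with the method of the geometries? The barrier in electronic energy above the separated molecules at B3LYP-D3(BJ)/def2-SVP in the gas phase for the hydrogen member, -2.5 kcal/mol, is lower than that for the vinyl member, -1.2 kcal/mol.

Does the C8-C3 distance at the transition state go along with the barrier in this pair?

In this pair the lower barrier in electronic energy above the separated molecules at ωB97M-V/def2-TZVP//B3LYP-D3(BJ)/def2-SVP in the gas phase goes with the longer C8-C3 distance at the transition state.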